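`Fc1ccc([N:7]=[N+:2]=[N-:4])cc1.CCO[C:5]#[CH:3]>>CCO[c:5]1[n:4][n:2][n:7](-c2ccc(F)cc2)[cH:3]1`

`Fc1ccc([N:7]=[N+:2]=[N-:4])cc1.OC[C:5]#[CH:3]>>OC[c:5]1[n:4][n:2][n:7](-c2ccc(F)cc2)[cH:3]1`

Read from left to right, both reactions drawn here are of one class: each is a 1,3-dipolar cycloaddition of an azide to an alkyne.

The one change between the two structures is the group on C5: an ethoxy group in the ethoxy member, a hydroxymethyl group in the hydroxymethyl member. In the ethoxy member, an oxygen atom links C5 to the ethyl group; in the hydroxymethyl member, C5 is bonded to a methylene carbon that carries a hydroxyl group. C5 is an atom that gains a bond in the reaction, and the changed group stands directly on it. The azide is the same in both members. Its aryl ring carries fluorine para to N7, the atom that joins the ring to the azide chain; N2 stands in the centre of that chain with a formal positive charge, and N4 stands at its end with a formal negative charge. The alkyne in each member has a C3-C5 triple bond, and C3 carries a hydrogen atom. In both members, two bonds form: N7-C3 and N4-C5. Every atom of the two partners ends up in the product, and no drawn bond breaks outright. Each product is a triazole, a five-membered ring of N7, N2, N4, C5 and C3. In this ring, N7 carries the fluorinated aryl ring, C3 carries the hydrogen atom and C5 carries the ethoxy or hydroxymethyl group.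

All barriers here are electronic energies in the gas phase; each structure is the one optimised at B3LYP-D3(BJ)/def2-SVP, whatever the level of its energy; the two barriers have the same kind of zero: the separated molecules; two barriers that lie 1.0 kcal/mol or less apart count as too close to call. At B3LYP/def2-SVP the barrier is 21.3 kcal/mol for the ethoxy member and 17.3 kcal/mol for the hydroxymethyl member, a gap of 4.0 kcal/mol with the hydroxymethyl member as the lower. The barriers at B3LYP-D3(BJ)/def2-SVP are 15.6 kcal/mol for the ethoxy member and 12.0 kcal/mol for the hydroxymethyl member; between the two lies a gap of 3.6 kcal/mol, the hydroxymethyl member being the lower. The barriers move by -5.7 kcal/mol for the ethoxy member and by -5.3 kcal/mol for the hydroxymethyl member between B3LYP/def2-SVP and B3LYP-D3(BJ)/def2-SVP; with its sign, as the hydroxymethyl member's barrier less the ethoxy member's, the gap reads -4.0 kcal/mol and then -3.6 kcal/mol: a move of 0.4 kcal/mol. Among 420 counted pairs that 327 reactions of the class form, a gap moves by 0.6 kcal/mol in the median where a barrier moves by 6.4 kcal/mol (sizes alone), and by 1.4 kcal/mol or less in eight pairs of ten; where the gap is called at B3LYP/def2-SVP, in 213 pairs, the order holds at B3LYP-D3(BJ)/def2-SVP in 163, turns in 7 and is too close to call in 43; the count takes in this pair too. Turning to a further pair of the class, the gap at B3LYP-D3(BJ)/def2-SVP is estimated as the gap at B3LYP/def2-SVP, plus or minus 1.4 kcal/mol in eight cases of ten; against a gap's 0.6 kcal/mol, a barrier's own median move is 6.4 kcal/mol: twice as much or more; how true either level is lies outside these numbers. The gap of this pair moves by 0.4 kcal/mol, which lies within the 1.4 kcal/mol that covers eight cases of ten; and the order stands: the lower barrier is the hydroxymethyl member's at B3LYP/def2-SVP and at B3LYP-D3(BJ)/def2-SVP.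

How often such an estimate holds was counted on some computed cases of the class; for further cases it may hold less often.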